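`[CH2:6]=[N+:4]=[N-:2].C[C:3](C1CC1)=[CH2:1]`

Five atoms make up the ring in which the bonds change: C6, N4, N2, C3 and C1, closed in that order at the transition state. Three of them come from diazomethane, `C=[N+]=[N-]`, labelled `[CH2:6]=[N+:4]=[N-:2]`. It is drawn as a chain: the methylene carbon C6 is doubly bonded to the central nitrogen N4, which carries the formal positive charge, and N4 is doubly bonded to the terminal nitrogen N2, which carries the formal negative charge. C6 bears two hydrogens and no other group.

The remaining two ring atoms come from the alkene `C=C(C)C1CC1`, labelled `C[C:3](C1CC1)=[CH2:1]`. Its double bond joins C1, an unsubstituted methylene end, to C3, which bears a methyl group and a cyclopropyl group and has no hydrogen. The cyclopropyl group is attached directly to C3 through one of its ring carbons, and none of its three carbons belongs to the five-atom ring.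

In this one step, C6-C1 forms as a new bond between the two methylene carbons, and N2-C3 forms as a new bond between the terminal nitrogen and the substituted alkene carbon. C6-N4 drops to a single bond, and C1-C3 drops to a single bond. Two bonds form, and every atom of both reactants ends up in a single product.

That product is `C[C@@]1(C2CC2)CCN=N1`, labelled `C[C@:3]1(C2CC2)[N:2]=[N:4][CH2:6][CH2:1]1`, a neutral five-membered ring with two adjacent nitrogens joined by a double bond. Going round the ring from C3, the atoms are N2, N4, C6 and C1, and C6 and C1 are now neighbouring methylene groups. The methyl and cyclopropyl groups both stay on C3, which is now a ring carbon bonded to N2 and C1 and carrying four different groups. It is drawn with one configuration, and the three-membered ring stands intact beside it.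

A card of this reaction's class is counted over 55 reactions that we have computed ourselves, each with a path that joins its two ends; each is, as drawn, a 1,3-dipolar cycloaddition of a diazo compound to an alkene; all of them are computed here along the path that bonds the substituted carbon of the alkene to the nitrogen end of the dipole, pair a diazo compound with a 1,1-disubstituted alkene, and vary in the group on the diazo carbon and in the second group on the carbon that bears a methyl group. The level is ωB97M-V/def2-TZVP//B3LYP-D3(BJ)/def2-SVP in the gas phase, the energies are electronic, and a barrier counts from the separated molecules. On the card the middle eight tenths of the barriers run from 11.4 kcal/mol to 22.4 kcal/mol, around a median of 16.9 kcal/mol. With each member left out in turn, the median of the others misses its barrier by 3.8 kcal/mol on the mean and comes within two kcal/mol for 31% of them. For this reaction the estimate, the median of the other members, is 16.7 kcal/mol. Its calculated barrier is 17.6 kcal/mol. That lies inside the span of the card's middle eight tenths. The estimate came out 0.9 kcal/mol too low, a miss smaller than the card's mean error of 3.8 kcal/mol. At the saddle point, for C6-C1 eight of ten of the card's reactions have 2.11 Å to 2.24 Å, the card estimates 2.19 Å, and the calculation gives 2.24 Å; for N2-C3 eight of ten of the card's reactions have 2.21 Å to 2.47 Å, the card estimates 2.32 Å, and the calculation gives 2.33 Å. By how far its bonds have changed, this is an early transition state.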